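A phenoxy group and a vinyl group share one carbon in this step: `C[C:4]#[N+:3][C-:6](Oc1ccccc1)[CH:7]=[CH2:9]>>C[C:4]1=[N:3][C:6](Oc2ccccc2)=[CH:7][CH2:9]1`. The step drawn here, read from left to right, is a 1,5-electrocyclisation of a C-vinyl nitrile ylide.

The reactant is `[CH2:9]=[CH:7][C-:6]([N+:3]#[C:4]C)Oc1ccccc1`. Going along its chain from the methyl end, C4 carries the methyl group and is triply bonded to N3, which bears the formal positive charge. N3 is singly bonded to C6, which bears the formal negative charge. C6 holds the phenoxy group through its oxygen, and it also holds the vinyl group. The inner carbon of that vinyl group is C7, with one hydrogen, and the outer carbon is C9, a methylene end with two hydrogens. The reacting chain therefore runs C4, N3, C6, C7, C9, and its two ends are C4, which has no hydrogen, and C9.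

Those two ends are the atoms that join: C4-C9 forms, and it is the one new sigma bond of the step. The vinyl double bond shifts along the chain: C7-C9 drops to a single bond, and C6-C7 rises to a double bond. The methyl group, the oxygen and the phenyl ring stay as they are drawn.

The product is `C[C:4]1=[N:3][C:6](Oc2ccccc2)=[CH:7][CH2:9]1`, a five-membered ring of C4, N3, C6, C7 and C9 with neither formal charge left. In it C4 bears the methyl group and a double bond to N3, C6 bears the phenoxy group and a double bond to C7, and C9 is a ring methylene.

Counted from the reactant at its lowest located minimum: electronic energies, gas phase, geometries from B3LYP-D3(BJ)/def2-SVP throughout. 12.5 kcal/mol at B3LYP/def2-SVP, 11.6 kcal/mol at B3LYP-D3(BJ)/def2-SVP: this step's barrier moves by -0.9 kcal/mol between the two. Among the 66 steps of its class computed alike the median move is -0.8 kcal/mol; between -1.5 kcal/mol and -0.2 kcal/mol lie eight of ten: this step lies inside that span. Add the class's median to a barrier at B3LYP/def2-SVP: in eight of ten or more of these steps the sum lay within 0.7 kcal/mol of the barrier at B3LYP-D3(BJ)/def2-SVP; on a next step of the class allow for as much. For this step too the sum came within the allowance: 11.7 kcal/mol, 0.1 kcal/mol from its barrier at B3LYP-D3(BJ)/def2-SVP; without the median added the miss is 0.9 kcal/mol; this step is one of the 66 steps counted.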